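`C=C[C:5]#[N+:8][O-:3].CO[C@H](C)[CH:4]=[O:1]`

Bonds to make: C5-O1 and O3-C4, in the reaction `C=C[C:5]#[N+:8][O-:3].CO[C@H](C)[CH:4]=[O:1]>>C=C[C:5]1=[N:8][O:3][C@H:4]([C@@H](C)OC)[O:1]1`. As drawn, from left to right, this step is a 1,3-dipolar cycloaddition of a nitrile oxide to a carbonyl group. Nothing on the drawing has to break outright; what changes besides the new links is bond multiplicity. Left side, first partner: C5 carries the vinyl group and is drawn triple to N8, N8 carries the positive charge, O3 the negative one. Second partner: C4 is the carbonyl carbon, drawn double to O1, with one hydrogen and a side chain, the carbon bearing the methoxy and methyl groups. On the right, C5-N8 is drawn double and O1-C4 drops to a single bond. N8 and O3 have lost their formal charges there. The new ring runs C5, N8, O3, C4, O1 and back to C5. Mind the direction, easy to flip in my head: the oxygen end of the chain, O3, goes to the carbon C4, and the carbon end, C5, goes to the oxygen O1. C4 keeps its hydrogen and becomes a new stereocentre in the drawn product. The vinyl group and the side chain take no part in the drawn changes.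

Conventions for everything below, once: barriers are counted from the complex of the two partners; unless something else is named they are given in electronic energy, in the gas phase, at B3LYP-D3(BJ)/def2-SVP. And for the bonds: by bond order is meant the Wiberg bond order in the IAO basis, by charge the IAO charge.

Atoms to watch along the path are C5 with O1 and O3 with C4: 24% into the stretch of the path in which the bonds change, the electronic energy at B3LYP-D3(BJ)/def2-SVP in the gas phase stands at 11.6 kcal/mol above the complex of the two partners; C5-O1 is 2.20 Å long (bond order 0.12), O3-C4 is 2.26 Å long (0.17). Where does the transition state lie? The transition state lies at 43% of the stretch of the path in which the bonds change. How high does the path go there? The calculation finds a barrier of 14.7 kcal/mol in electronic energy above the complex of the two partners at B3LYP-D3(BJ)/def2-SVP in the gas phase. Beside it stands a barrier of 15.0 kcal/mol in electronic energy above the complex of the two partners at ωB97M-V/def2-TZVP//B3LYP-D3(BJ)/def2-SVP in the gas phase. How far have C5-O1 and O3-C4 come at the transition state? The two forming bonds have made 30% of their change in bond order at the transition state, on average: by that measure (under 40% early, over 60% late) it is early; where it lies on the way, in per cent of the stretch, is another measure. Along the path the bonds change in one stage.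

Past the transition state, same atoms again, C5 with O1 and O3 with C4: 49% into the stretch of the path in which the bonds change, the electronic energy at B3LYP-D3(BJ)/def2-SVP in the gas phase stands at 14.1 kcal/mol above the complex of the two partners; C5-O1 is 1.91 Å long (bond order 0.39), O3-C4 is 2.04 Å long (0.38). The point at 49% of that stretch is not the path's end: its energy stands 42.5 kcal/mol above the minimum at the product end of the path. For the step as drawn there is a reaction energy in electronic energy between the minima at the two ends of the path at B3LYP-D3(BJ)/def2-SVP in the gas phase that comes to -28.4 kcal/mol. This step's reaction energy is better taken from ωB97M-V/def2-TZVP, which on the same geometries gives -37.4 kcal/mol.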